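Student: For `CC(=O)[N-:8][N+:3](C)=[CH2:2].[CH:9]#[CH:4]>>CC(=O)[N:8]1[N:3](C)[CH2:2][CH:9]=[CH:4]1`, which bonds have to be made and broken?

Tutor: Two bonds are made, C2-C9 and N8-C4, and no bond is lost outright. As drawn, from left to right, this step is a 1,3-dipolar cycloaddition of an azomethine imine to an alkyne. On the left stands the azomethine imine `[CH2:2]=[N+:3](C)[N-:8]C(C)=O`. Its C2 is a methylene end, doubly bonded to N3, and N3 carries a methyl group and the formal plus charge. N3 is singly bonded to N8, which carries an acetyl group and the formal minus charge. Its partner is the alkyne `[CH:9]#[CH:4]`, whose C9 and C4 each bear one hydrogen. On the right stands `CC(=O)[N:8]1[CH:4]=[CH:9][CH2:2][N:3]1C`, a neutral five-membered ring of N8, N3, C2, C9 and C4. C2-N3 drops to a single bond. C9-C4, triple in the alkyne, is double in the ring. C2 is now a ring methylene between N3 and C9, and C4 is bonded to N8.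

The energies are electronic, in the gas phase; both levels are run on one set of geometries, from B3LYP-D3(BJ)/def2-SVP; a reaction energy is the difference between the separate, relaxed molecules of the two sides. This step's reaction energy is -63.8 kcal/mol at B3LYP-D3(BJ)/def2-SVP and -61.7 kcal/mol at ωB97M-V/def2-TZVP; the shift is +2.1 kcal/mol. Among the 137 steps counted for this class, the same change of level shifts the reaction energy by +1.7 kcal/mol in the median, by +0.7 kcal/mol to +2.8 kcal/mol in eight of ten; this step is among those counted and lies inside that span. For a further step in this class, add 1.7 kcal/mol to the value at B3LYP-D3(BJ)/def2-SVP, and the result estimates its reaction energy at ωB97M-V/def2-TZVP, with a margin of 1.1 kcal/mol, that span's farthest reach from its median; the margin is on the shift between the two levels alone, not on how accurate either level is. For this step the rule yields -63.8 kcal/mol plus 1.7 kcal/mol, that is -62.1 kcal/mol; the calculation at ωB97M-V/def2-TZVP has -61.7 kcal/mol; the difference, 0.4 kcal/mol, is inside the margin.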